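I start from what holds. Every bond survives this step, and start and end share one drawing. Here it is: `c1(CCc2sc3n[n:8][c:7](-[c:5]4[cH:6]cc(c[c:3]4[Cl:2])Cl)[n:1]3[n:9]2)ccccc1`. The moving part is C7-C5, a single bond joining one ring carbon to another. The step is a turn around the bond that joins two aromatic rings, through the flat form.

I read the drawing from the axis outward. C5 belongs to a benzene ring with two chlorines, one on C3 and one opposite C5. C7 belongs to a triazole ring fused to a thiadiazole ring. Sulfur sits in the thiadiazole ring, on the far side of the fused pair. A phenylethyl chain hangs from that ring, well away from the axis. I set the chain aside. The energies and coordinates were taken from the neural network potential OrbMol v2. I picture the benzene ring held still and the fused pair spinning about the axis.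

Next to the axis, N8 is bare, N1 belongs to a fused ring, C6 bears a hydrogen and C3 bears a chlorine. That leaves me with questions. Which neighbour meets which when the rings line up? How far do the ring planes swing, and do they reach full alignment? Does the axis bond change length? Do the angles at C5 open? How near do the two edges come? What does the passage cost? Do the two minima share one energy?

I take three points: before the turn, at the transition state, after the turn. In the flat form N1 lines up with C6, and N8 with C3. The angle between the two ring planes moves from about 45° through 7° at the saddle point to about 55°. The torsion angle N1-C7-C5-C3 measures 171° in the transition structure. C7-C5 stays at 1.47 Å throughout. The angle C7-C5-C6 goes from 118° before the turn to 119° at the saddle and to 119° after the turn. The potential was trained to match ωB97M-V with def2-TZVPD.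

Now the edges. N9 is bonded to N1, at the rim of the thiadiazole ring. On the edge where N1 faces C6, the closest contact at the saddle point is N9···H6 at 2.21 Å. Where N8 passes C3, the nearest approach is N8···Cl2 at 2.95 Å.

Now the cost. Gas-phase electronic energy is meant, measured from the first minimum, unless said otherwise. The turn takes a climb of 2.6 kcal/mol in electronic energy to the saddle point and a barrier of 3.0 kcal/mol in free energy at 298 K, low modes after Grimme. The path was traced from a single starting conformer. I look at the end point next. The second minimum sits 1.0 kcal/mol above the first in electronic energy. In free energy at 298 K the end lies at 0.9 kcal/mol against the start. The path also holds a barrier of 1.6 kcal/mol in electronic energy for the way back. The rings can also turn the other way round. The passage with N1 facing C3 was not computed.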